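`[Rh+2:2]<-1<-2<-3<-4(<-[n:6]5c(ncc(C(Nc6ccc(cn6)-c6ccccc6)=O)c5)-c5occ[cH:4]5)(<-[cH-]5[cH]1[cH]4[cH]2[cH]35)[O:1]C(=[O:3])C(C)(C)C`

Next to Rh2 sit the pyrimidine nitrogen N6 and a furan ring hung on that pyrimidine, whose carbon C4 carries H4. The step reads: `[Rh+2:2]<-1<-2<-3<-4(<-[n:6]5c(ncc(C(Nc6ccc(cn6)-c6ccccc6)=O)c5)-c5occ[cH:4]5)(<-[cH-]5[cH]1[cH]4[cH]2[cH]35)[O:1]C(=[O:3])C(C)(C)C>>[Rh+2:2]<-1<-2<-3<-4<-5(<-[O:1]=C(C(C)(C)C)[OH:3])([c:4]6ccoc6-c6ncc(c[n:6]56)C(=O)Nc5ccc(-c6ccccc6)cn5)<-[cH]5[cH]4[cH]1[cH-]3[cH]25`

At the start Rh2 carries cyclopentadienyl and pivalate. At the start C4 is within reach of Rh2, a contact that is not drawn. A neural network potential named OrbMol v2 produced the coordinates and energies. An arrow marks a ligand atom that lends electrons to the metal, and arrows from neighbouring carbons stand together for one side-on hold. The step is a metalation of an aromatic carbon by rhodium, with the proton passed to a bound carboxylate. By the drawing, Rh2-C4 and H4-O3 form, and C4-H4 breaks. After the step, a new ring runs through Rh2, C4, the furan carbon next door, the pyrimidine carbon and N6, and pivalic acid stays on the metal through O1. Out at the far edge, the pyrimidine carries an amide that leads to a pyridine with a phenyl ring. The system is a singly charged cation, taken without a counterion. Opening the carboxylate chelate comes before this step and is not in the barrier.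

The forecaster was given the kind of step, the drawing and a short note on the start, and no number. It judged the start well organised, with O3 of the pivalate already near H4, and so looked for a short, concerted proton shift with little reorganisation. It reckoned that a fairly strong base, a cationic metal that acidified the C4-H4 bond and an electron-rich furan carbon together pointed to a modest barrier, and it set the tert-butyl, amide and biaryl groups aside as having little effect. For the product it weighed a strong rhodium-aryl bond against the strain that the exocyclic angles of the furan ring put on the chelate with the pyrimidine, and it settled on a step only slightly downhill. From that near balance it pictured a central saddle point, somewhat advanced at the metal, with the new bond from Rh2 to C4 almost at its final length and C4-H4 clearly stretched.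

Now to what the calculation found, starting with the bonds that change. Rh2-C4 is 2.48 Å before the step, 2.19 Å at the transition state and 2.02 Å after the step. For Rh2-C4 at the transition state the guess came to 2.16 Å, 0.03 Å too short. C4-H4 is 1.08 Å before the step and 1.28 Å in the transition state. The guess for C4-H4 at the transition state, 1.32 Å, proved 0.04 Å too long. H4-O3 is 1.36 Å at the transition state and 0.98 Å after the step. Rh2-O1 moves from 2.02 Å through 2.06 Å at the saddle point to 2.13 Å. The angle C4-H4-O3 measures 169° at the saddle, and the angle O1-Rh2-C4 measures 99° at the transition state.

Then the energies. OrbMol v2 imitates ωB97M-V/def2-TZVPD; a small network trained at this level on like steps corrected the electronic energies. Zero-point energy is missing from the electronic energies, while a hydrogen moves in this step. Values are gas-phase electronic energy, counted from the starting form. The step passes through a saddle point 7.4 kcal/mol above the start. The barrier rests on one initial conformer. The guess for the barrier, 8.0 kcal/mol, was 0.6 kcal/mol too high. The end lies 12.9 kcal/mol below the start, which leaves a barrier of 20.3 kcal/mol for the way back. On the end minus the start the forecaster offered -1.0 kcal/mol, which is 11.9 kcal/mol too high.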